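`CC(C)C/[C:8](=[C:9](\C)[N-:4][N+:6]#[C:2]C)[CH3:1]`

How does H1 get from C1 over to C2 in this nitrile imine, and how high is the barrier?

Start with the groups around the reacting atoms in the drawn step, `CC(C)C/[C:8](=[C:9](\C)[N-:4][N+:6]#[C:2]C)[CH3:1]>>CC(C)C[C:8](/[C:9](C)=[N:4]\[N:6]=[CH:2]\C)=[CH2:1]`. C2 carries a methyl group and is triply bonded to N6, which bears the formal positive charge. N4, beside it, bears the formal negative charge and sits on C9. C9 has a methyl group of its own and a double bond to C8. C8 carries the isobutyl group and the methyl carbon C1, and C1 holds H1.

As drawn, from left to right, this step is a [1,6] shift of hydrogen from a methyl group, cis to the dipole on the far carbon of the vinyl group, to the nitrile carbon of an N-vinyl nitrile imine, giving an azine. This shift is one of two rival steps of this nitrile imine, and this calculation does not show it to beat the other, ring closure to a 4H-pyrazole.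

Now read off what has to change. H1-C2 forms and H1-C1 breaks. In the same step, C1-C8 rises to a double bond, C9-N4 rises to a double bond, C2-N6 drops to a double bond, and C8-C9 drops to a single bond.

So what does the transition state look like, and how far has each bond to H1 come? For H1 in transit, the calculation has H1-C2 at 1.41 Å and H1-C1 at 1.33 Å at the transition state. For comparison, the carbon it leaves begins with an H1-C1 distance of 1.11 Å at the reactant end of the path, and the carbon it reaches ends with an H1-C2 distance of 1.10 Å at the product end of the path.

By bond order is meant the Wiberg bond order in the IAO basis, by charge the IAO charge, at B3LYP-D3(BJ)/def2-SVP. In those terms, H1-C2 has covered 44% of the way to its product bond order at the transition state, and H1-C1 has covered 45% of the way to its product bond order. At the transition state, H1-C1 and H1-C2 are about equally far along. Along the chain between C1 and C2, the same structure has C1-C8 with a bond order of 1.28 at the transition state, C8-C9 with a bond order of 1.44 and C9-N4 with a bond order of 1.31.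

Where does this point lie between the two ends, and does anything interrupt the path? The saddle point is central, and the path runs in one stage.

Does H1 travel as a charged particle? The calculation has a charge of 0.12 e on H1 at the reactant end of the path, next to a charge of 0.12 e on H1 at the transition state.

That leaves the energy. What follows is electronic energy at ωB97M-V/def2-TZVP on geometries from B3LYP-D3(BJ)/def2-SVP in the gas phase, with each barrier counted from the minimum at the reactant end of the path, wherever nothing else is named. The climb comes out as a 21.3 kcal/mol barrier at ωB97M-V/def2-TZVP//B3LYP-D3(BJ)/def2-SVP in the gas phase, in electronic energy, above the minimum at the reactant end of the path.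

And where does the step end? The calculation closes it with a -32.0 kcal/mol reaction energy at ωB97M-V/def2-TZVP//B3LYP-D3(BJ)/def2-SVP in the gas phase, in electronic energy, between the minima at the two ends of the path.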